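Start with what hangs on the reacting atoms. In the nitrile oxide `FC(F)(F)[C:7]#[N+:1][O-:2]` a trifluoromethyl group sits on C7, and the chain runs from C7 through N1 to O2, with a formal plus charge on N1 and a formal minus charge on O2. C7 carries nothing else beyond its triple bond to N1. In the aldehyde `CO[C@@H](C)[CH:9]=[O:6]`, C9 bears one hydrogen and a double bond to O6. Next to C9 stands a stereocentre carrying a methoxy group, a methyl group and a hydrogen; it is drawn with a defined configuration and none of its bonds changes. The drawn product is `CO[C@@H](C)[C@H:9]1[O:2][N:1]=[C:7](C(F)(F)F)[O:6]1`. The step drawn here, read from left to right, is a 1,3-dipolar cycloaddition of a nitrile oxide to a carbonyl group.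

The nitrile oxide reacts through its two ends, C7 and O2, and the aldehyde through the two atoms of its carbonyl group, C9 and O6. Two bonds form, and each joins a carbon to an oxygen: C7-O6 forms between the nitrile oxide carbon and the carbonyl oxygen, and O2-C9 forms between the nitrile oxide oxygen and the carbonyl carbon. C7-N1 drops to a double bond. O6-C9 drops to a single bond. O2-N1 is drawn as a single bond on both sides. At the transition state the reacting atoms C7, N1, O2, C9 and O6 form a ring of five atoms.

New in the product is a five-membered ring holding two oxygens and one nitrogen, with the formal charges gone. C9 now bears two ring oxygens, its hydrogen and the methoxy-bearing side chain, and it is drawn as a second stereocentre. C7 keeps its trifluoromethyl group.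

Geometries from B3LYP-D3(BJ)/def2-SVP; on them electronic energies in the gas phase, barriers from the separated molecules. The barrier of this step: 11.2 kcal/mol at B3LYP-D3(BJ)/def2-SVP; 13.2 kcal/mol at ωB97M-V/def2-TZVP; the move, +2.0 kcal/mol. Its class, 47 steps computed alike, has a median of +2.2 kcal/mol for that change, with eight of ten from +1.5 kcal/mol to +3.0 kcal/mol: this step lies inside that span. For a next step of this class computed alike: add the class's median to the barrier at B3LYP-D3(BJ)/def2-SVP and allow for 0.8 kcal/mol: in eight of ten or more of these steps the sum lay that near the barrier at ωB97M-V/def2-TZVP. For this step too the sum came within the allowance: 13.4 kcal/mol, 0.2 kcal/mol from its barrier at ωB97M-V/def2-TZVP; taken as it is, the barrier at B3LYP-D3(BJ)/def2-SVP misses that at ωB97M-V/def2-TZVP by 2.0 kcal/mol; this step is one of the 47 steps counted.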